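`O=[C:6]=[C:7](C1CCCC1)/[CH:3]=[CH:8]\[CH:1]=[CH2:9]`

Note to self, start with the drawing: an oxygen on C6, a cyclopentyl group on C7, a methylene end at C9, all in `O=[C:6]=[C:7](C1CCCC1)/[CH:3]=[CH:8]\[CH:1]=[CH2:9]>>O=[C:6]1[CH2:9][CH:1]=[CH:8][CH:3]=[C:7]1C1CCCC1`. The step drawn here, read from left to right, is a six-electron ring closure of a dienylketene to a cyclohexa-2,4-dienone.

The reactant is one open carbon chain, with the ketene unit at one end and the methylene end at the other. C6 carries the oxygen through a double bond and is doubly bonded to C7 as well, and it has no hydrogen. C7 has no hydrogen either: it bears the cyclopentyl group and is singly bonded to C3. From C3 the chain runs through C8 and C1 to C9. C3 and C8 share a double bond, drawn cis, with C7 and C1 on the same side of it. C8 and C1 are joined by a single bond, C1 and C9 by a double bond. C3, C8 and C1 carry one hydrogen apiece, and C9 carries two. The cyclopentyl group is a saturated five-membered ring, attached through one of its carbons, and none of its bonds changes.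

Now the bond changes. C6-C9 forms, and it is the one new bond, joining the two ends of the chain. C6-C7 drops to a single bond. C3-C8 drops to a single bond, and C1-C9 drops to a single bond. C7-C3 rises to a double bond, and C8-C1 rises to a double bond. No hydrogen changes place.

New in the product, `O=[C:6]1[CH2:9][CH:1]=[CH:8][CH:3]=[C:7]1C1CCCC1`, is a six-membered carbocycle. C6 is now a ring carbonyl carbon, flanked by the ring methylene C9 and by C7, which still bears the cyclopentyl group.

Gas phase, electronic energies, barriers from the reactant at its lowest located minimum; the geometries come from B3LYP-D3(BJ)/def2-SVP. Between B3LYP/def2-SVP and B3LYP-D3(BJ)/def2-SVP this step's barrier moves by -0.6 kcal/mol: from 11.2 kcal/mol to 10.6 kcal/mol. That move has a median of -1.8 kcal/mol in its class (63 steps computed alike) and runs from -3.5 kcal/mol to -1.3 kcal/mol in eight of ten: this step lies over the upper end of that span. Add the class's median to a barrier at B3LYP/def2-SVP: in eight of ten or more of these steps the sum lay within 1.7 kcal/mol of the barrier at B3LYP-D3(BJ)/def2-SVP; on a next step of the class allow for as much. Tried on this step: 9.4 kcal/mol expected, 10.6 kcal/mol found at B3LYP-D3(BJ)/def2-SVP: off by 1.2 kcal/mol, inside the allowance.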